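Seeing `C=C/C=C/[c:7]1o[cH:3][cH:1][cH:4]1.O=C[C:8](F)=[CH2:2]>>C=C/C=C/[C@:7]12O[C@H:3]([CH:1]=[CH:4]1)[C@:8](F)(C=O)[CH2:2]2`, the mind goes straight to the ring carbons C7 and C3, the two atoms flanking the ring oxygen, and to the two ends of the alkene, C2 and C8. As drawn, from left to right, this step is a Diels-Alder reaction. Partner A is `C=C/C=C/[c:7]1[cH:4][cH:1][cH:3]o1`, which bears C1, C3, C4 and C7, and partner B is `[CH2:2]=[C:8](F)C=O`, which bears C2 and C8. C7 carries the open chain of two conjugated double bonds, C8 bears fluorine and the formyl group, and C2 is a methylene end. Two bonds form, C7-C2 and C3-C8, and the ring oxygen ends up as a bridge between C7 and C3. Within the ring, C4-C1 rises to a double bond, while C7-C4 and C1-C3 drop to single bonds. C2-C8 drops to a single bond as well.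

The forecaster reasoned that the formyl group would pull electron density out of C2 and leave that carbon the electrophilic end of partner B. It reasoned that the chain on C7 would make C3 the nucleophilic end of the ring. The forecaster concluded that these two preferences would be mismatched in this pairing. The transition state should therefore be distinctly asynchronous. C7-C2 should be the shorter and more developed bond, and C3-C8 should remain long. The forecaster thought that the formyl group would reinforce bonding at C2. The forecaster assumed that fluorine on a forming bond would retard that bond. The forecaster argued that loss of the ring's stabilisation and of the conjugation at C7 would raise the barrier. Partner B should lower it as an activated dienophile. With one bond developed and the other still long, the transition state should be central rather than early or late.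

The optimised saddle point has a single imaginary frequency of 526i cm-1, and the path has a single stage. Its reacting atoms form a ring of six atoms, on the endo path, with the formyl group s-cis to the reacting C2-C8 double bond. The forming bond at the methylene end appears with C7-C2 at 1.95 Å at the transition state. The forecast of 2.15 Å for C7-C2 proved 0.20 Å too long. At the carbon bearing fluorine, the structure has C3-C8 at 2.22 Å. The forecast of 2.45 Å for C3-C8 proved 0.23 Å too long. The path ends with C7-C2 at 1.58 Å at the product end of the path and C3-C8 at 1.58 Å.

How far have the bonds come at the saddle point? Charges are IAO charges and bond orders are Wiberg bond orders in the IAO basis, at B3LYP-D3(BJ)/def2-SVP. The two new bonds show a bond order of 0.54 for C7-C2 at the transition state and a bond order of 0.35 for C3-C8. The old framework shows a bond order of 1.62 for C4-C1, a bond order of 1.16 for C7-C4 and a bond order of 1.27 for C1-C3, and the alkene of partner B has a bond order of 1.29 for C2-C8. C7-C2 has covered 58% of the way to its product bond order, and C3-C8 has covered 38% of the way to its product bond order. The two forming bonds have made 48% of their change in bond order on average, with a synchronicity of 0.79 at the transition state. The blind forecast that the transition state would be central holds: the transition state is central.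

What remains is the cost of reaching this structure. Energies are given in electronic energy at ωB97M-V/def2-TZVP//B3LYP-D3(BJ)/def2-SVP in the gas phase and a barrier is counted from the separated molecules, unless something else is named. The electronic distortion energy of partner B at B3LYP-D3(BJ)/def2-SVP in the gas phase, 16.4 kcal/mol, is smaller than that of partner A, 25.6 kcal/mol. Against these distortion costs stands an electronic interaction energy of -22.7 kcal/mol between the two distorted partners at the transition state at B3LYP-D3(BJ)/def2-SVP in the gas phase. Between the two ends of the step lies a -9.7 kcal/mol reaction energy at ωB97M-V/def2-TZVP//B3LYP-D3(BJ)/def2-SVP in the gas phase, in electronic energy, between the separate, relaxed molecules of the two sides. Keeping the structures of the saddle point and of the minima on both sides as B3LYP-D3(BJ)/def2-SVP gave them, the barrier in electronic energy above the separated molecules in the gas phase is 19.4 kcal/mol at B3LYP-D3(BJ)/def2-SVP, 27.0 kcal/mol at B3LYP/6-31G(d), 15.3 kcal/mol at PBE0-D3(BJ)/def2-SVP, 17.5 kcal/mol at PBE0-D3(BJ)/def2-TZVP and 20.3 kcal/mol at ωB97M-V/def2-TZVP. The blind forecast of 18.0 kcal/mol for the barrier in electronic energy above the separated molecules at ωB97M-V/def2-TZVP//B3LYP-D3(BJ)/def2-SVP in the gas phase proved 2.3 kcal/mol too low.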